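In `F[C:10]1=[CH:1][CH2:3][CH2:7][CH:5]=[CH:8]1.[CH2:4]=[CH2:6]>>F[c:10]1[cH:1][cH:3][cH:7][cH:5][cH:8]1.[CH3:4][CH3:6]`, the bonds to be made are H3-C4 and H7-C6, and the bonds to be broken are H3-C3 and C7-H7. The step drawn here, read from left to right, is a transfer of two hydrogens from a dihydroarene to an alkene, drawn as one step.

The dihydroarene, `F[C:10]1=[CH:1][CH2:3][CH2:7][CH:5]=[CH:8]1`, is a six-membered carbon ring with a fluorine on C10. Reading round the ring from C10 gives C1, C3, C7, C5, C8 and then C10 again. Two double bonds are drawn in this ring, C10-C1 and C5-C8, and the single bond C8-C10 joins them into a diene unit. C3 and C7 are the two saturated ring carbons. They are bonded to each other, and each carries two hydrogens, of which H3 on C3 and H7 on C7 are the two transferred. C1, C5 and C8 carry one hydrogen each, while C10 carries the fluorine and no hydrogen. The fluorine therefore stands on an inner carbon of the diene unit: C10 is joined to C1, and C1 to C3, while C8 and C5 stand between C10 and C7. The carbon-fluorine bond is the same on both sides of the drawn reaction.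

The alkene is ethene, `[CH2:4]=[CH2:6]`, whose two methylene ends, C4 and C6, are joined by a double bond and bear hydrogen alone. H3 goes to C4 and H7 goes to C6, one hydrogen to each alkene carbon.

C4-C6 drops to a single bond in ethane, `[CH3:4][CH3:6]`, where C4 and C6 are methyl carbons. The ring is now the benzene ring of fluorobenzene, `F[c:10]1[cH:1][cH:3][cH:7][cH:5][cH:8]1`, in which C3 and C7 bear one hydrogen each and C10 bears the fluorine.

Electronic energies in the gas phase, barriers from the separated molecules; both levels on geometries from B3LYP-D3(BJ)/def2-SVP. The barrier of this step: 27.9 kcal/mol at B3LYP/def2-SVP; 23.1 kcal/mol at B3LYP-D3(BJ)/def2-SVP; the move, -4.8 kcal/mol. Its class, 32 steps computed alike, has a median of -8.2 kcal/mol for that change, with eight of ten from -10.6 kcal/mol to -5.3 kcal/mol: this step lies over the upper end of that span. What to allow for on a next step of this class computed alike: 2.9 kcal/mol around the barrier at B3LYP/def2-SVP with the class's median added, as in eight of ten or more of these steps. On this step itself 27.9 kcal/mol with the median added gives 19.7 kcal/mol, 3.4 kcal/mol from the 23.1 kcal/mol at B3LYP-D3(BJ)/def2-SVP: outside that allowance; taken as it is, the barrier at B3LYP/def2-SVP misses that at B3LYP-D3(BJ)/def2-SVP by 4.8 kcal/mol; this step is one of the 32 steps counted. B3LYP-D3(BJ)/def2-SVP puts this step's barrier too low: on the same geometries ωB97M-V/def2-TZVP gives 34.3 kcal/mol.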